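I begin with the bonds in `CC(=O)O[c:6]1nc[cH:1][n:5][n:7]1.c1cncc([C:2]#[CH:9])c1>>CC(=O)O[c:6]1nc[cH:1][cH:9][c:2]1-c1cccnc1.[N:5]#[N:7]`. C6-C2 forms. C1-C9 forms. C6-N7 breaks. N5-C1 breaks. That makes two new bonds and two lost ones, as drawn.

Now I read the partners. The six-membered ring holds three nitrogens, and N7 and N5 are bonded to each other. C6 is bonded to N7 and carries the ester group through its oxygen. C1 is bonded to N5 and carries a hydrogen. The alkyne has C2 and C9. C2 carries the pyridine ring, and C9 carries a hydrogen. So C2 ends up on C6, and C9 ends up on C1. N7 and N5 leave as dinitrogen. The new six-membered ring keeps the third nitrogen, and the ester group and the pyridine ring stand on neighbouring carbons.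

The saddle point and the minima on both sides were optimised at B3LYP-D3(BJ)/def2-SVP in the gas phase. Every other level is a single point on those geometries. The step drawn here, read from left to right, is a Diels-Alder reaction of a triazine or pyridazine with an alkyne in which dinitrogen leaves in the same kinetic step. From the saddle point the path followed at this level leads down to the aromatic ring and dinitrogen and passes the bicyclic adduct's geometry without stopping at a minimum.

How high is the barrier? How far does the number differ from level to level? What follows is electronic energy at B3LYP-D3(BJ)/def2-SVP in the gas phase, with each barrier counted from the separated molecules, wherever nothing else is named.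

I take the shifts now. I start with the two levels that differ from the geometry's own in basis set alone. In electronic energy in the gas phase, the change from B3LYP-D3(BJ)/def2-SVP to B3LYP-D3(BJ)/6-31G(d)//B3LYP-D3(BJ)/def2-SVP lowers the barrier, counted from the separated molecules, by 1.3 kcal/mol. In electronic energy in the gas phase, the change from B3LYP-D3(BJ)/def2-SVP to B3LYP-D3(BJ)/def2-TZVP//B3LYP-D3(BJ)/def2-SVP raises the barrier, counted from the separated molecules, by 4.8 kcal/mol. Next I keep the basis set and change the functional. In electronic energy in the gas phase, the change from B3LYP-D3(BJ)/def2-SVP to PBE0-D3(BJ)/def2-SVP//B3LYP-D3(BJ)/def2-SVP lowers the barrier, counted from the separated molecules, by 2.7 kcal/mol. Then I change both functional and basis set, in two further levels. In electronic energy in the gas phase, the change from B3LYP-D3(BJ)/def2-SVP to ωB97M-V/def2-TZVP//B3LYP-D3(BJ)/def2-SVP raises the barrier, counted from the separated molecules, by 6.5 kcal/mol. In electronic energy in the gas phase, the change from B3LYP-D3(BJ)/def2-SVP to ωB97X-D/def2-TZVP//B3LYP-D3(BJ)/def2-SVP raises the barrier, counted from the separated molecules, by 8.8 kcal/mol.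

Now I want the barriers themselves, in the same order, with the geometry's own level in front. Level after level on the same structures (the saddle point and the minima on both sides, from B3LYP-D3(BJ)/def2-SVP), the barrier in electronic energy above the separated molecules in the gas phase reads 17.3 kcal/mol at B3LYP-D3(BJ)/def2-SVP, 16.0 kcal/mol at B3LYP-D3(BJ)/6-31G(d), 22.1 kcal/mol at B3LYP-D3(BJ)/def2-TZVP, 14.6 kcal/mol at PBE0-D3(BJ)/def2-SVP, 23.8 kcal/mol at ωB97M-V/def2-TZVP and 26.1 kcal/mol at ωB97X-D/def2-TZVP.

One question remains. What does the whole step release at each level? I keep the same order. The geometry's own level gives a -99.6 kcal/mol reaction energy at B3LYP-D3(BJ)/def2-SVP in the gas phase, in electronic energy, between the separate, relaxed molecules of the two sides. The two changes of basis set give a -100.0 kcal/mol reaction energy at B3LYP-D3(BJ)/6-31G(d)//B3LYP-D3(BJ)/def2-SVP in the gas phase, in electronic energy, between the separate, relaxed molecules of the two sides and a -98.3 kcal/mol reaction energy at B3LYP-D3(BJ)/def2-TZVP//B3LYP-D3(BJ)/def2-SVP in the gas phase, in electronic energy, between the separate, relaxed molecules of the two sides. The change of functional gives a -100.9 kcal/mol reaction energy at PBE0-D3(BJ)/def2-SVP//B3LYP-D3(BJ)/def2-SVP in the gas phase, in electronic energy, between the separate, relaxed molecules of the two sides. The two remaining levels give a -101.7 kcal/mol reaction energy at ωB97M-V/def2-TZVP//B3LYP-D3(BJ)/def2-SVP in the gas phase, in electronic energy, between the separate, relaxed molecules of the two sides and a -100.5 kcal/mol reaction energy at ωB97X-D/def2-TZVP//B3LYP-D3(BJ)/def2-SVP in the gas phase, in electronic energy, between the separate, relaxed molecules of the two sides.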